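Which bonds does `c1ccc([C:5]#[N+:3][S-:4])cc1.C[C:8](c1ccoc1)=[CH2:1]>>C[C@:8]1(c2ccoc2)[S:4][N:3]=[C:5](c2ccccc2)[CH2:1]1` have to make and break? C5-C1 and S4-C8 have to form, joining the methylene end C1 to the nitrile carbon C5 and the sulfur S4 to C8. No pair of atoms comes apart. C1-C8 drops to a single bond, and C5-N3, drawn as a triple bond in the reactant, stands as a double bond in the product. The product is a five-membered ring of sulfur, nitrogen and three carbons. C8 keeps its methyl group and its furan ring, and C5 keeps its phenyl ring.

As drawn, from left to right, this step is a 1,3-dipolar cycloaddition of a nitrile sulfide to an alkene.

A sceptic wants to know next where any energy comes from. A barrier belongs to a level, and the structures have to be found at one. The saddle point and the minima on both sides were optimised at B3LYP-D3(BJ)/def2-SVP, and every other level here is a single point on those geometries. Three things are open. How high is the barrier? What is the energy of the whole step? By how much does the barrier differ from level to level?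

To begin, here the level is B3LYP-D3(BJ)/def2-SVP in the gas phase, energies are told in electronic energy and a barrier is measured from the separated molecules, save where something else is named. The calculation finds a barrier of 5.1 kcal/mol above the separated molecules, in electronic energy at B3LYP-D3(BJ)/def2-SVP in the gas phase. Across the whole step there stands a reaction energy that comes to -41.1 kcal/mol between the separate, relaxed molecules of the two sides, in electronic energy at B3LYP-D3(BJ)/def2-SVP in the gas phase.

Can one level be trusted to speak for the others? That has to be tested, and B3LYP/6-31G(d) is the next to ask. This single point yields a barrier of 15.2 kcal/mol above the separated molecules, in electronic energy at B3LYP/6-31G(d)//B3LYP-D3(BJ)/def2-SVP in the gas phase. For the whole step it brings a reaction energy that comes to -30.8 kcal/mol between the separate, relaxed molecules of the two sides, in electronic energy at B3LYP/6-31G(d)//B3LYP-D3(BJ)/def2-SVP in the gas phase. What is the shift in the barrier? Set against B3LYP-D3(BJ)/def2-SVP, B3LYP/6-31G(d)//B3LYP-D3(BJ)/def2-SVP raises the barrier, counted from the separated molecules, by 10.1 kcal/mol; both barriers are in electronic energy in the gas phase.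

One further level remains to be questioned, M06-2X/6-31G(d). Its single point brings a barrier of 10.3 kcal/mol above the separated molecules, in electronic energy at M06-2X/6-31G(d)//B3LYP-D3(BJ)/def2-SVP in the gas phase. For the whole step the answer is a reaction energy that comes to -45.9 kcal/mol between the separate, relaxed molecules of the two sides, in electronic energy at M06-2X/6-31G(d)//B3LYP-D3(BJ)/def2-SVP in the gas phase. And the shift in the barrier this time? Set against B3LYP-D3(BJ)/def2-SVP, M06-2X/6-31G(d)//B3LYP-D3(BJ)/def2-SVP raises the barrier, counted from the separated molecules, by 5.2 kcal/mol; both barriers are in electronic energy in the gas phase.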